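`c1ccc([C:6]#[N+:2][CH2-:5])cc1.FC(F)(F)[C:1]#[CH:8]`

Look at the two structures the way the forecaster did, with nothing but a pencil. The forecaster thought at once of a dipole adding across a triple bond. You can read the bookkeeping off the drawing yourself. One molecule has a methylene carbon with a formal negative charge, C5, joined to a positively charged nitrogen, N2, which is triply bonded to C6, and C6 carries a phenyl ring. The other molecule is a terminal alkyne whose inner carbon, C1, carries the trifluoromethyl group, while C8 carries hydrogen. In the product C6-C8 is a new bond, C5-C1 is a new bond, and a five-membered ring has closed.

How high did the barrier look from there? The forecaster reasoned that the dipole has a high-lying filled orbital, concentrated on its methylene end (probably the wrong end, since in such a dipole the orbital is usually held to be largest on the phenyl-bearing carbon), and that this orbital would interact with the empty orbital of the alkyne. The trifluoromethyl group was expected to pull that empty orbital down, so the climb should be small. The forecaster thought the phenyl ring would delocalise and stiffen the dipole and so add something back.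

Which contact would be the tighter one? On that picture of the filled orbital, the forecaster judged that the methylene carbon should be the most reactive terminus, although it thought the carbon it meets to be the poorer electronic match of the two alkyne carbons. The orbital at the phenyl-bearing carbon was expected to be diluted by the ring. So the forecaster pictured the bond from the methylene carbon as the shorter one at the saddle point, and it pictured the other bond as trailing.

And where on the path? The forecaster argued that the reaction should release a great deal of energy, since charge separation would be relieved and a conjugated ring made. It reasoned that the transition state should therefore come early.

Now to the calculation. We need names: partner A is `[CH2-:5][N+:2]#[C:6]c1ccccc1`, which bears N2, C5 and C6, and partner B is `[CH:8]#[C:1]C(F)(F)F`, which bears C1 and C8. Start with geometry, and take the phenyl-bearing end of the dipole. The optimised saddle point has C6-C8 measuring 2.51 Å at the transition state. The forecast of 2.45 Å for C6-C8 was 0.06 Å too short, which counts as a hit. What about the methylene end? There the same structure shows C5-C1 measuring 2.56 Å. On that distance, the forecast of 2.25 Å for C5-C1 was 0.31 Å too short. For scale, the finished ring has C6-C8 measuring 1.48 Å at the product end of the path and C5-C1 measuring 1.50 Å.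

Distances are one way to look at a bond; you can also ask how much bonding is there. A word on terms: by bond order is meant the Wiberg bond order in the IAO basis, by charge the IAO charge, at B3LYP-D3(BJ)/def2-SVP. In these terms C6-C8 has covered 16% of the way to its product bond order at the transition state, and C5-C1 has covered 15% of the way to its product bond order. The triple bond of the alkyne still has a C8-C1 bond order of 2.66. Electrons have moved between the molecules as well: partner A has given up 0.16 e of charge at the transition state. The orbital energies belong here too, because the gap from the HOMO of partner A to the LUMO of partner B at B3LYP-D3(BJ)/def2-SVP, 5.1 eV, is smaller than the gap from the HOMO of partner B to the LUMO of partner A at B3LYP-D3(BJ)/def2-SVP, 7.3 eV. As for the place of the saddle point on the path, the blind forecast that the transition state would be early holds: the transition state is early.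

That leaves the energies, and you must know how they are counted: barriers are counted from the separated molecules; unless something else is named they are given in enthalpy, in the gas phase, at ωB97M-V/def2-TZVP//B3LYP-D3(BJ)/def2-SVP. Over the whole reaction the computation yields a reaction energy of -99.4 kcal/mol in enthalpy between the separate, relaxed molecules of the two sides at ωB97M-V/def2-TZVP//B3LYP-D3(BJ)/def2-SVP in the gas phase. How high is the climb? The calculation finds a 2.0 kcal/mol barrier in enthalpy above the separated molecules at ωB97M-V/def2-TZVP//B3LYP-D3(BJ)/def2-SVP in the gas phase. Set against this number, the blind forecast of 10.0 kcal/mol for the barrier in enthalpy above the separated molecules at ωB97M-V/def2-TZVP//B3LYP-D3(BJ)/def2-SVP in the gas phase was 8.0 kcal/mol too high.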